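`CC1(C)[C@H](Br)[C@H](O)C[C@@]2(CO2)[C@@]12CC[C:3](=[O:6])[C@@H]1O[C@@H]12.[FeH2:1]<-1<-2(<-[P:8](CC[NH:5]2CC[P]1(C)C)(C)C)<-[C-]#[O+]`

The organic partner is a ketone: C3 carries O6 inside a six-membered ring, and the carbon beside C3 belongs to an epoxide fused on that ring. This ring shares one carbon with a second six-membered ring, which carries two methyl groups on one carbon, then a bromine, then a hydroxyl group, and a spiro epoxide. In the drawing the ketone stands beside the iron complex as a separate molecule, and its attachment to the metal is still to be read further down in this note. Here is the step: `CC1(C)[C@H](Br)[C@H](O)C[C@@]2(CO2)[C@@]12CC[C:3](=[O:6])[C@@H]1O[C@@H]12.[FeH2:1]<-1<-2(<-[P:8](CC[NH:5]2CC[P]1(C)C)(C)C)<-[C-]#[O+]>>CC1(C)[C@H](Br)[C@H](O)C[C@@]2(CO2)[C@@]12CC[C@@H:3]([O-:6])[C@@H]1O[C@@H]12.[FeH+:1]<-1<-2(<-[P](C)(C)CC[NH:5]1CC[P:8]2(C)C)<-[C-]#[O+]`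

What happens here is the shift of a hydride from a pincer complex of iron to a carbonyl group, as far as the ion pair. In the starting complex Fe1 carries carbon monoxide and an amine pincer with two dimethylphosphino arms. The origin of energies and structures is OrbMol v2, a neural network potential. Fe1 also carries two hydrides, H1a and H1b, and N5 carries H5. As drawn, C3-H1a forms while Fe1-H1a breaks. In the end drawing C3 holds the former H1a, O6, a ring methylene and an epoxide carbon, O6 carries the negative charge and Fe1 the positive one. H1b stays on Fe1 and H5 stays on N5 at both ends, and the bromine, the hydroxyl group and both epoxides stand as they did.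

The drawing leaves some questions open. How far has H1a travelled at the saddle point? Has O6 reached H5 by then? Where does O6 sit after the step, and does Fe1 let go of H1a entirely?

At the start the two molecules lie together as a single complex. No bond lengths are given for the start and the end, as too few were checked.

At the transition state C3-H1a stands at 1.62 Å, and Fe1-H1a is 1.64 Å at the saddle. At the transition state O6···H5 stands at 1.92 Å, and at the transition state N5-H5 is 1.03 Å. O6-C3 is 1.25 Å at the saddle point, and Fe1-H1b is 1.55 Å at the saddle point. On the pincer, at the saddle point Fe1-N5 reads 2.08 Å, and Fe1-P8 is 2.18 Å in the transition state.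

The step ends at an ion pair, in which O6 is held by H5 on N5. The drawing leaves it out, but at the end H1a is still held by Fe1 as well.

OrbMol v2 imitates ωB97M-V/def2-TZVPD; a small network taught at that level on similar steps corrected the electronic energies. The complex was taken as a singlet throughout. Barriers are counted from the starting minimum, in gas-phase electronic energy. The hydride shift has a 5.6 kcal/mol barrier. A single conformer and arrangement of the partners was followed, and a lower one may exist. The step ends 1.8 kcal/mol above its start. Electronic energies contain no zero-point energy, and a hydrogen moves in this step.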